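`CCC/[C:1](C)=[S+:4]/[O-:5].C[C:2]#[C:7]Br`

A methyl group and a propyl group sit on C1 of the sulfine `CCC/[C:1](C)=[S+:4]/[O-:5]`, where C1 is double-bonded to S4; S4 bears a formal positive charge, and O5, attached to S4, bears a formal negative charge. The alkyne `C[C:2]#[C:7]Br` has a methyl group on C2 and a bromine atom on C7, and the product is `CCC[C@:1]1(C)[S:4][O:5][C:7](Br)=[C:2]1C`. The step drawn here, read from left to right, is a 1,3-dipolar cycloaddition of a sulfine (a thiocarbonyl oxide) to an alkyne. This sulfine has two forms, and this step starts from the one with the larger group on carbon across from the oxygen; its barrier and reaction energy count from that form alone. Two bonds form: C1-C2 joins the sulfine carbon to the methyl-bearing alkyne carbon, and O5-C7 joins the sulfine oxygen to the bromine-bearing alkyne carbon. C1-S4 drops to a single bond, and the C2-C7 triple bond becomes a double bond. The product has no formal charges. Its five-membered ring contains C1, S4, O5, C7 and C2 in that order. C1 has four different neighbours in the product, namely the propyl group, the methyl group, S4 and C2, and is drawn as a stereocentre of one configuration. Nothing was optimised in a solvent model: the gas-phase geometries are kept, and the energy in such a model is computed on them as they are; every barrier here is an electronic energy at B3LYP-D3(BJ)/def2-SVP; barriers are heights above the separated molecules. The barrier of this step is 17.8 kcal/mol in the gas phase, 18.9 kcal/mol in a conductor-like polarizable continuum model of toluene; that makes a shift of +1.1 kcal/mol. Looking at all 695 counted steps of this class, eight of ten shifts lie from +0.9 kcal/mol to +2.3 kcal/mol, around a median of +1.7 kcal/mol; this step belongs to those counted and lies within that span. With a further step of the class in view, the class's rule gives that step's barrier in the conductor-like model of toluene as the one in the gas phase plus 1.7 kcal/mol, the margin being 0.8 kcal/mol (so far does the span reach from its median); the margin is as wide as the shift scatters in the class and says nothing of a model's accuracy. With this step's own numbers the rule reads 17.8 kcal/mol plus 1.7 kcal/mol, or 19.5 kcal/mol, and the calculation in the conductor-like model of toluene has 18.9 kcal/mol, so that 0.6 kcal/mol lies between the two, inside the margin; with nothing added the gap would be 1.1 kcal/mol. A basis as small as def2-SVP describes oxidised sulfur poorly. On the same geometries the more reliable ωB97M-V/def2-TZVP gives this step a gas-phase barrier of 27.1 kcal/mol.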